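`CCC[C:6]1=[CH:4][CH2:5][C:1](=[O:2])[CH2:8]1>>CCC[C:6]([CH:4]=[CH2:5])=[CH2:8].[C-:1]#[O+:2]`

`Cl[C:6]1=[CH:4][CH2:5][C:1](=[O:2])[CH2:8]1>>[O+:2]#[C-:1].Cl[C:6]([CH:4]=[CH2:5])=[CH2:8]`

The two reactions drawn here belong to one class: read from left to right, each is a cheletropic loss of carbon monoxide from a cyclic ketone to a diene.

The single change between the two structures stands on C6: the propyl member carries a propyl group there, the chloro member a chlorine atom. All the other atoms are common to both drawings. Each reactant is a five-membered cyclic ketone whose ring runs from C1 through C5, C4, C6 and C8 back to C1, with O2 double-bonded to C1 and a ring double bond between C4 and C6. Two bonds break, C5-C1 and C8-C1, and no new bond forms between atoms that were apart. C5-C4 and C6-C8 each rise to a double bond, C1-O2 rises to a triple bond, and C4-C6 drops to a single bond. C6 takes part in neither broken bond; it stands next to C8, one end of a breaking bond. The products of each member are carbon monoxide, made up of C1 and O2, and an open-chain diene that keeps the varied group on C6.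

The numbers compared are electronic energies at B3LYP-D3(BJ)/def2-SVP; a gap is called only where it is larger than 1.0 kcal/mol; for either member a barrier is the height above the reactant at its lowest located minimum; no structure is optimised anew in the solvent model: the geometries are the gas-phase ones. In the gas phase the calculation gives 54.4 kcal/mol for the propyl member and 53.4 kcal/mol for the chloro member: 1.0 kcal/mol apart, and so too close to call. The propyl member's barrier stands at 56.6 kcal/mol and the chloro member's at 55.3 kcal/mol in a conductor-like polarizable continuum model of acetonitrile; between the two lies a gap of 1.3 kcal/mol, the chloro member being the lower. Set against the gas phase, the conductor-like model of acetonitrile moves the propyl member's barrier by +2.2 kcal/mol and the chloro member's by +1.9 kcal/mol; with its sign, as the chloro member's barrier less the propyl member's, the gap reads -1.0 kcal/mol and then -1.3 kcal/mol: a move of 0.3 kcal/mol. Taking the counted pairs of the class together, 320 pairs of 264 reactions, a barrier's move has a median size of 2.0 kcal/mol, a gap's move one of 0.3 kcal/mol, and eight of ten gaps move by no more than 0.6 kcal/mol; the order that is called in the gas phase, in 131 pairs, stands in the conductor-like model of acetonitrile in 116, is turned round in none and is too close to call in 15; this pair is among those counted. For a further pair of this class, the gap in the conductor-like model of acetonitrile is usually found within 0.6 kcal/mol of the gap in the gas phase; a single barrier is another matter: its median move, 2.0 kcal/mol, is at least twice the gap's, 0.3 kcal/mol; none of these numbers says how accurate the continuum model is. Worked on this pair: a move of 0.3 kcal/mol, within the 0.6 kcal/mol that eight of ten keep; the order of the two is too close to call in the gas phase and called in the conductor-like model of acetonitrile, with the chloro member the lower.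

How often such an estimate holds was counted on some computed cases of the class; for further cases it may hold less often.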